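`C/[N:3]=[C:8](\c1ccccc1)[O:2][c:9]1ccccc1>>C[N:3]([C:8](c1ccccc1)=[O:2])[c:9]1ccccc1`

`CCC/[C:8](=[N:3]\C)[O:2][c:9]1ccccc1>>CCC[C:8]([N:3](C)[c:9]1ccccc1)=[O:2]`

Each of the two reactions drawn here, read from left to right, is a Chapman rearrangement.

One change separates the two structures: the group on C8 is a phenyl ring in the phenyl member and an unbranched propyl chain in the propyl member. The rest of the drawing is common to both. Each starting molecule is an aryl imidate: C8 carries a double bond to N3 and a single bond to O2, N3 carries a methyl group, and O2 carries a phenyl ring through its ring carbon C9. Note to self: that ring on O2 is the one that migrates, and in the phenyl member it has to be kept apart from the phenyl ring on C8.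

Bond changes, the same in both members: C9-N3 forms and C9-O2 breaks, which carries the ring from O2 across to N3. O2-C8 rises to a double bond, and C8-N3 drops to a single bond. The varied group sits on C8, the carbon bonded to both O2 and N3. C8 belongs to neither the bond that forms nor the bond that breaks, and its bond to the varied group stays intact.

The products are tertiary amides, with C8 as the carbonyl carbon and N3 bearing the methyl group and the migrated phenyl ring. The phenyl member gives a benzamide, the propyl member a butanamide.

All barriers here come from one level, B3LYP-D3(BJ)/def2-SVP, in the gas phase; the two barriers have the same kind of zero: the reactant at its lowest located minimum; a gap is called only where it is larger than 1.0 kcal/mol; the geometries come from B3LYP-D3(BJ)/def2-SVP for both kinds of energy, the harmonic frequencies from the same level; to get the zero-point-corrected energy, the harmonic vibrations' zero-point energy is added to the electronic energy.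

The barriers in electronic energy are 39.3 kcal/mol for the phenyl member and 40.9 kcal/mol for the propyl member; the phenyl member's is the lower by 1.6 kcal/mol.

In the zero-point-corrected energy, the phenyl member has a barrier of 37.8 kcal/mol and the propyl member one of 39.0 kcal/mol, a gap of 1.2 kcal/mol with the phenyl member as the lower.

The barriers move by -1.5 kcal/mol for the phenyl member and by -1.9 kcal/mol for the propyl member between electronic energy and the zero-point-corrected energy; the gap between the two, counted as the propyl member's barrier less the phenyl member's, changes from +1.6 kcal/mol to +1.2 kcal/mol, by 0.4 kcal/mol.

Among 178 counted pairs that 132 reactions of the class form, the same change of the kind of energy moves a barrier by 1.6 kcal/mol in the median and a pair's gap by 0.2 kcal/mol, sizes without sign; eight of ten gaps move by 0.3 kcal/mol or less; where the gap is called in electronic energy, in 99 pairs, the order holds in the zero-point-corrected energy in 86, turns in none and is too close to call in 13; this pair is among those counted.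

If a further pair of this class is in question, the estimate of the gap in the zero-point-corrected energy is the gap in electronic energy, to within 0.3 kcal/mol in eight cases of ten; against a gap's 0.2 kcal/mol, a barrier's own median move is 1.6 kcal/mol: twice as much or more; how true the harmonic treatment is lies outside these numbers.

This pair's gap moves by 0.4 kcal/mol, beyond the allowance of 0.3 kcal/mol; the pair's order holds: the phenyl member has the lower barrier in electronic energy and in the zero-point-corrected energy.

How often such an estimate holds was counted on some computed cases of the class; for further cases it may hold less often.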